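The reaction `C[C:8](C)=[CH2:9].O=[C:1]1CC[CH2:5]1>>C[C:8]1(C)[CH2:9][C:1](=O)CC[CH2:5]1` brings together an alkene and a ketone. In the alkene, C8 carries two methyl groups and C9 is the methylene end of the double bond. In the ketone, C1 is the carbonyl carbon of a four-membered ring, and C5 is a ring methylene group bonded directly to C1. Comparing the two sides of the reaction, C8-C5 forms, C9-C1 forms, the ring bond C5-C1 breaks and C8-C9 drops to a single bond. The two alkene carbons thus enter the ring between C5 and C1, so the four-membered ring of the ketone becomes the six-membered ring of the product, with both methyl groups on C8 and the carbonyl group still on C1. In the calculation, the reacting atoms at the saddle point form a ring of four atoms. The saddle point and the minima on both sides were optimised at B3LYP-D3(BJ)/def2-SVP in the gas phase, and every other level here is a single point on those geometries. Two questions are open. How high is the barrier at each level? And which way, and by how much, does each number differ from the one at the level of the geometry? Barriers are counted from the separated molecules; unless something else is named they are given in electronic energy, in the gas phase, at B3LYP-D3(BJ)/def2-SVP. Computed on the optimised saddle point, the step has a barrier of 48.5 kcal/mol in electronic energy above the separated molecules at B3LYP-D3(BJ)/def2-SVP in the gas phase. The opening single point yields a barrier of 57.0 kcal/mol in electronic energy above the separated molecules at B3LYP/def2-SVP//B3LYP-D3(BJ)/def2-SVP in the gas phase. Going from B3LYP-D3(BJ)/def2-SVP to B3LYP/def2-SVP//B3LYP-D3(BJ)/def2-SVP, in electronic energy in the gas phase, raises the barrier, counted from the separated molecules, by 8.5 kcal/mol. With a different functional and a different basis set, what comes out for the same saddle point? The next single point comes to a barrier of 53.5 kcal/mol in electronic energy above the separated molecules at M06-2X/def2-TZVP//B3LYP-D3(BJ)/def2-SVP in the gas phase. Going from B3LYP-D3(BJ)/def2-SVP to M06-2X/def2-TZVP//B3LYP-D3(BJ)/def2-SVP, in electronic energy in the gas phase, raises the barrier, counted from the separated molecules, by 5.0 kcal/mol. The remaining level poses the same question. Its single point delivers a barrier of 53.6 kcal/mol in electronic energy above the separated molecules at ωB97M-V/def2-TZVP//B3LYP-D3(BJ)/def2-SVP in the gas phase. Going from B3LYP-D3(BJ)/def2-SVP to ωB97M-V/def2-TZVP//B3LYP-D3(BJ)/def2-SVP, in electronic energy in the gas phase, raises the barrier, counted from the separated molecules, by 5.1 kcal/mol.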